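The reactant `[CH:6]1=[CH:1][C@H:5](c2ccoc2)[N:4]=[N:9][CH2:8]1` is a six-membered ring of four carbons and two nitrogens, and each reacting atom can be placed from the drawing. C5 carries the furyl group and one hydrogen, and it is bonded to N4 on one side and to C1 on the other. C1 and C6 are joined by the ring's carbon-carbon double bond. C8 is an unsubstituted methylene between C6 and N9. N9 and N4 are joined by a double bond, so each end of the nitrogen pair is attached to a carbon next to the alkene. In this step C5-N4 and C8-N9 break. C5-C1 and C6-C8 each rise to a double bond, C1-C6 drops to a single bond, and N9-N4 rises to a triple bond. The ring thus comes apart into the diene `C=C/C=C/c1ccoc1` and dinitrogen `N#N`.

The forecaster pictured one pericyclic fragmentation with six electrons moving in a ring. The forecaster reasoned that the strength of the new triple bond and the conjugation of the diene with the furan ring would make the step strongly downhill. Such a fragmentation should reach its transition state early, with a structure close to the reactant. The forecaster reasoned that the furyl group on C5 could delocalize the partial radical or cationic character developing as C5-N4 lengthened. C8 would have no such help, so C5-N4 should run ahead of C8-N9. The forecaster reasoned that C8-N9 would have no reason to persist against the pull of the forming triple bond once C5-N4 was largely gone. No discrete intermediate was expected, and the path should run in one stage through a single transition state. The forecaster judged that shedding dinitrogen from such a ring should be easier than a carbon-carbon retro-cycloaddition. The forecaster expected the furyl group to lower the barrier further.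

The calculation can now be followed along the path, from the reactant end to the product end. Two conventions apply from here on: unless something else is named, an energy here is an electronic energy at B3LYP-D3(BJ)/def2-SVP in the gas phase, and a barrier is counted from the minimum at the reactant end of the path; the bond orders are of Wiberg's kind, in the IAO basis and the charges are IAO charges.

The thing to locate on the path is the saddle point: the transition state comes at 25% of the stretch of the path in which the bonds change. The blind forecast that the transition state would be early holds: judged by how far the bond changes have come, the transition state is early. The climb to this point is a barrier in electronic energy above the minimum at the reactant end of the path at B3LYP-D3(BJ)/def2-SVP in the gas phase that comes to 5.4 kcal/mol. Beside it stands a barrier in electronic energy above the minimum at the reactant end of the path at ωB97M-V/def2-TZVP//B3LYP-D3(BJ)/def2-SVP in the gas phase that comes to 9.8 kcal/mol. As to the height of the climb, the blind forecast of 27.0 kcal/mol for the barrier in electronic energy above the minimum at the reactant end of the path at B3LYP-D3(BJ)/def2-SVP in the gas phase lies 21.6 kcal/mol over the calculated value.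

Past the saddle point, the pair of carbon-nitrogen bonds is the place to look: at 49% of the stretch of the path in which the bonds change the electronic energy at B3LYP-D3(BJ)/def2-SVP in the gas phase is 2.8 kcal/mol below the minimum at the reactant end of the path, with C5-N4 at 2.13 Å (bond order 0.24), C8-N9 at 1.96 Å (0.34). The next question is the timing of these two bonds. C5-N4 is half changed at 31% of the stretch of the path in which the bonds change, and C8-N9 is half changed at 40% of that stretch. The blind forecast that C5-N4 would change before C8-N9 along the path has the numbers leaning for it: they put C5-N4 ahead, though not by enough on every measure for a firm call.

Near the product end of the stretch, the same two bonds can be read once more: at 97% of the stretch of the path in which the bonds change the electronic energy at B3LYP-D3(BJ)/def2-SVP in the gas phase is 26.9 kcal/mol below the minimum at the reactant end of the path, with C5-N4 at 2.49 Å (bond order 0.05), C8-N9 at 2.50 Å (0.06). The blind forecast that the path would run in one stage holds: along the path the bonds change in one stage.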